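`C/[N+:5]([O-:4])=[CH:1]/C1CC1.FC(F)C[C:8]#[CH:9]>>C[N:5]1[O:4][CH:9]=[C:8](CC(F)F)[C@H:1]1C1CC1`

`C=C/[CH:1]=[N+:5](/C)[O-:4].FC(F)C[C:8]#[CH:9]>>C=C[C@H:1]1[N:5](C)[O:4][CH:9]=[C:8]1CC(F)F`

The two reactions shown share their class: either one, taken from left to right as drawn, is a 1,3-dipolar cycloaddition of a nitrone to an alkyne.

The group on C1 is the single change: the cyclopropyl member has a cyclopropyl ring there, the vinyl member a vinyl group. Both members have two separate molecules on the left-hand side. One is the nitrone, with a double bond between C1 and N5, a positive charge on N5 and a negative charge on O4. The other is the alkyne, with its triple bond between C8 and C9; C9 is the terminal carbon, and C8 carries a difluoroethyl chain. The right-hand side of each reaction holds one molecule with a five-membered ring of C1, N5, O4, C9 and C8, and the charges on N5 and O4 are gone. That ring has two bonds the left-hand side lacks: C1-C8 forms, and O4-C9 forms. C1-N5 drops to a single bond, and C8-C9 is a double bond on the right-hand side. No link between two atoms is gone. The changed group stands directly on C1, one of the atoms whose bonds change: in the nitrone on the left-hand side, and on the ring carbon between N5 and C8 on the right-hand side.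

A reaction energy is, for both members, the difference between the separate, relaxed molecules of the two sides, left-hand side subtracted from right-hand side; neither the level nor the medium changes: each number is a reaction energy at B3LYP-D3(BJ)/def2-SVP in the gas phase; the four numbers rest on the structures optimised at B3LYP-D3(BJ)/def2-SVP, on which the harmonic frequencies are computed at the same level; reaction energies are ranked with their signs, the more negative being the lower, and not ranked at 1.0 kcal/mol or less apart; in the free energies the temperature is 298.15 K and each molecule is an ideal gas at 1 atm; where two molecules become one, the free motion of two is traded for vibration in one, and the entropy so lost puts the reaction energy in free energy above the electronic one.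

The reaction energies in electronic energy are -50.9 kcal/mol (the cyclopropyl member) and -44.5 kcal/mol (the vinyl member); the cyclopropyl member's reaction energy is the lower of the two, by 6.4 kcal/mol.

In free energy the cyclopropyl member shows a reaction energy of -33.3 kcal/mol, the vinyl member one of -27.8 kcal/mol: the cyclopropyl member is lower in reaction energy by 5.5 kcal/mol.

The vinyl member's reaction energy less the cyclopropyl member's equals the energy of an exchange on paper, in which the vinyl member's reaction runs forwards and the cyclopropyl member's backwards.

Between electronic energy and free energy the shifts in reaction energy are +17.6 kcal/mol for the cyclopropyl member, +16.7 kcal/mol for the vinyl member; with its sign, the difference is +6.4 kcal/mol before and +5.5 kcal/mol after the change, 0.9 kcal/mol apart.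

For 299 pairs from 305 reactions of the class, 0.5 kcal/mol is the median size of a difference's change, 16.8 kcal/mol that of a reaction energy's shift; in eight pairs out of ten the change is 1.1 kcal/mol or less; a lower member can be named in electronic energy in 191 pairs: in free energy the same member is lower in 175, the other in none, and the call is too close in 16; this pair is part of that count.

If a further pair from the class is to be judged, take the difference as it stands in electronic energy and use that value in free energy: eight pairs out of ten stay within 1.1 kcal/mol; of the 191 ranked pairs the ranking survives in 175; single reaction energies are shifted at least twice as much, 16.8 kcal/mol against 0.5 kcal/mol in the median; the 1.1 kcal/mol reflects how the differences scatter, not how accurate the harmonic treatment is.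

Held against that rule, this pair's difference changes by 0.9 kcal/mol, within the rule's 1.1 kcal/mol; the cyclopropyl member stays the lower member, in electronic energy and in free energy.

How often such an estimate holds was counted on some computed cases of the class; for further cases it may hold less often.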